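Here is the step in front of me: `[CH:4]#[N+:1][NH-:7].C[C:8]#[C:3]Cc1ccccc1>>C[c:8]1[cH:4][n:1][nH:7][c:3]1Cc1ccccc1`. Two bonds have to form: C4-C8 and N7-C3. No bond has to break outright. C4-N1 and C8-C3 are drawn triple on the left, and on the right both are ring bonds.

I read the partners one at a time. In `[CH:4]#[N+:1][NH-:7]`, C4 carries one hydrogen and is bonded to N1, and N1 holds the formal positive charge. N1 is bonded to N7, which carries one hydrogen and the formal negative charge. In `C[C:8]#[C:3]Cc1ccccc1`, C8 bears the methyl group and C3 bears the benzyl group. The ring of `C[c:8]1[cH:4][n:1][nH:7][c:3]1Cc1ccccc1` runs through C4, C8, C3, N7 and N1, five atoms as drawn.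

The step drawn here, read from left to right, is a 1,3-dipolar cycloaddition of a nitrile imine to an alkyne.

I fix the geometry now. The saddle point and the minima on both sides were optimised at B3LYP-D3(BJ)/def2-SVP, and at that saddle point the reacting atoms form a ring of five atoms. Every other level I meet here is a single point on those geometries. What does each of those levels do to the barrier? How high is the barrier at each one? And what reaction energy comes with each?

What follows is electronic energy at B3LYP-D3(BJ)/def2-SVP in the gas phase, with each barrier counted from the separated molecules, wherever nothing else is named. I take the shifts before the barriers, one level at a time. From B3LYP-D3(BJ)/def2-SVP to M06-2X/6-31G(d)//B3LYP-D3(BJ)/def2-SVP the barrier, counted from the separated molecules, rises by 1.1 kcal/mol; both barriers are in electronic energy in the gas phase. Next, from B3LYP-D3(BJ)/def2-SVP to PBE0-D3(BJ)/def2-SVP//B3LYP-D3(BJ)/def2-SVP the barrier, counted from the separated molecules, moves by 0.4 kcal/mol: the two values count as about the same; both barriers are in electronic energy in the gas phase. Two levels remain, and they share a name and differ in basis set. From B3LYP-D3(BJ)/def2-SVP to ωB97X-D/6-311+G(d,p)//B3LYP-D3(BJ)/def2-SVP the barrier, counted from the separated molecules, rises by 3.8 kcal/mol; both barriers are in electronic energy in the gas phase. And for the remaining one, from B3LYP-D3(BJ)/def2-SVP to ωB97X-D/def2-TZVP//B3LYP-D3(BJ)/def2-SVP the barrier, counted from the separated molecules, rises by 5.7 kcal/mol; both barriers are in electronic energy in the gas phase.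

Barriers now, in the same order of levels, with the geometry's own level at the head: the barrier in electronic energy above the separated molecules in the gas phase, always with the saddle point and the minima on both sides as optimised at B3LYP-D3(BJ)/def2-SVP, comes to 6.3 kcal/mol at B3LYP-D3(BJ)/def2-SVP, 7.4 kcal/mol at M06-2X/6-31G(d), 5.9 kcal/mol at PBE0-D3(BJ)/def2-SVP, 10.1 kcal/mol at ωB97X-D/6-311+G(d,p) and 12.0 kcal/mol at ωB97X-D/def2-TZVP.

One question is left: the two ends of the step. I keep the same order. The geometry's own level has a -108.3 kcal/mol reaction energy between the separate, relaxed molecules of the two sides, in electronic energy at B3LYP-D3(BJ)/def2-SVP in the gas phase. I write down a -114.4 kcal/mol reaction energy between the separate, relaxed molecules of the two sides, in electronic energy at M06-2X/6-31G(d)//B3LYP-D3(BJ)/def2-SVP in the gas phase. Next I have a -119.1 kcal/mol reaction energy between the separate, relaxed molecules of the two sides, in electronic energy at PBE0-D3(BJ)/def2-SVP//B3LYP-D3(BJ)/def2-SVP in the gas phase. Then comes a -110.8 kcal/mol reaction energy between the separate, relaxed molecules of the two sides, in electronic energy at ωB97X-D/6-311+G(d,p)//B3LYP-D3(BJ)/def2-SVP in the gas phase. I close with a -108.8 kcal/mol reaction energy between the separate, relaxed molecules of the two sides, in electronic energy at ωB97X-D/def2-TZVP//B3LYP-D3(BJ)/def2-SVP in the gas phase.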